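The bonds to be made in `[CH:6]#[N+:4][CH2-:5].CC(=O)OCC[C:7]#[CH:2]>>CC(=O)OCC[C:7]1=[CH:2][CH2:5][N:4]=[CH:6]1` are C6-C7 and C5-C2. As drawn, from left to right, this step is a 1,3-dipolar cycloaddition of a nitrile ylide to an alkyne. The ylide `[CH:6]#[N+:4][CH2-:5]` is an open chain of three heavy atoms. C6 carries one hydrogen and the triple bond of the nitrile part, N4 carries the formal positive charge, and C5 is a methylene end with the formal negative charge. The alkyne `[CH:2]#[C:7]CCOC(C)=O` has its triple bond between C7 and C2. C2 is the terminal carbon and carries one hydrogen. C7 carries a chain of two methylene groups, and that chain ends at the oxygen of an acetate ester. C6-C7 joins the one-hydrogen end of the ylide to the chain-bearing alkyne carbon, and C5-C2 joins the methylene end of the ylide to the terminal alkyne carbon. The product `CC(=O)OCC[C:7]1=[CH:2][CH2:5][N:4]=[CH:6]1` has a new five-membered ring. In that ring C7-C2 is drawn as a double bond, and N4, now without a formal charge, has a double bond of its own. C5 is now a ring methylene between N4 and C2. Measured from the separated molecules, the two barriers share one level, B3LYP-D3(BJ)/def2-SVP, which also gave geometries and harmonic frequencies; each gas counts as ideal, 1 atm, 298.15 K; in this class two molecules meet at the saddle point. To reach a free energy of activation the electronic barrier is corrected for zero-point energy, for thermal enthalpy and, through minus the temperature times its change, for entropy. This step's barrier: 6.9 kcal/mol in electronic energy, 19.2 kcal/mol in free energy; the correction is +12.3 kcal/mol. +11.7 kcal/mol is the entropy term by itself: where two molecules moved and turned freely, one unit does so at the saddle point, and the rest has become vibration. Among 167 steps of this class the correction runs from +11.6 kcal/mol to +13.7 kcal/mol in four cases of five, with +12.6 kcal/mol as its median; the step told here lies inside that range. For a further step of the class: its electronic barrier plus 12.6 kcal/mol, margin 1.1 kcal/mol: enough in at least four of five counted steps. The rule's answer for this step is 19.5 kcal/mol, the calculated barrier 19.2 kcal/mol; they part by 0.3 kcal/mol: inside the margin.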